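Two bonds have to be made in `O=[C:7]=[C:4](F)F.COC(=O)[C:8]#[C:6]C>>COC(=O)[C:8]1=[C:6](C)[C:4](F)(F)[C:7]1=O`: C4-C6 and C7-C8. Let us see what stands on those four atoms. C4 carries both fluorines and C7 carries the oxygen; these are the two carbons of the ketene. C8 carries the ester group and C6 carries the methyl group; these are the two carbons of the alkyne. C4-C7 drops to a single bond. C8-C6 is drawn triple on the left and double on the right. With C4 joined to C6 and C7 joined to C8, a ring of four carbons closes, and the oxygen stays on C7 as a carbonyl group. As drawn, from left to right, this step is a [2+2] cycloaddition of a ketene with an alkyne to a cyclobutenone.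

We have one set of structures to reason on. The saddle point and the minima on both sides were optimised at B3LYP-D3(BJ)/def2-SVP, and every other level is a single point on those structures. How high does the saddle point stand above the two molecules? And how far does that number differ from level to level? We need a convention for the energies here: unless something else is named, barriers are counted from the separated molecules and given in electronic energy, in the gas phase, at B3LYP-D3(BJ)/def2-SVP.

Let us take the shifts now and the barriers afterwards. For the opening single point on our list, in electronic energy in the gas phase, the change from B3LYP-D3(BJ)/def2-SVP to B3LYP/6-31G(d)//B3LYP-D3(BJ)/def2-SVP raises the barrier, counted from the separated molecules, by 4.2 kcal/mol. Next we keep the geometry's own functional and change the basis set alone: in electronic energy in the gas phase, the change from B3LYP-D3(BJ)/def2-SVP to B3LYP-D3(BJ)/def2-TZVP//B3LYP-D3(BJ)/def2-SVP raises the barrier, counted from the separated molecules, by 2.3 kcal/mol. Then come two other functionals, each with its own basis set. For the one, in electronic energy in the gas phase, the change from B3LYP-D3(BJ)/def2-SVP to M06-2X/6-311+G(d,p)//B3LYP-D3(BJ)/def2-SVP raises the barrier, counted from the separated molecules, by 3.4 kcal/mol. For the other, in electronic energy in the gas phase, the change from B3LYP-D3(BJ)/def2-SVP to ωB97M-V/def2-TZVP//B3LYP-D3(BJ)/def2-SVP raises the barrier, counted from the separated molecules, by 4.9 kcal/mol.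

With the shifts on the board, we write the barriers in the same order, beginning at the geometry's own level. Now for the barriers themselves, keeping the structures of the saddle point and of the minima on both sides as B3LYP-D3(BJ)/def2-SVP gave them, the barrier in electronic energy above the separated molecules in the gas phase is 2.9 kcal/mol at B3LYP-D3(BJ)/def2-SVP, 7.1 kcal/mol at B3LYP/6-31G(d), 5.2 kcal/mol at B3LYP-D3(BJ)/def2-TZVP, 6.3 kcal/mol at M06-2X/6-311+G(d,p) and 7.8 kcal/mol at ωB97M-V/def2-TZVP.

What about the far end of the path, where the ring stands finished? We go through the levels once more in that order. The step carries a reaction energy that comes to -75.4 kcal/mol between the separate, relaxed molecules of the two sides, in electronic energy at B3LYP-D3(BJ)/def2-SVP in the gas phase. Next comes a reaction energy that comes to -71.6 kcal/mol between the separate, relaxed molecules of the two sides, in electronic energy at B3LYP/6-31G(d)//B3LYP-D3(BJ)/def2-SVP in the gas phase. We then write a reaction energy that comes to -69.2 kcal/mol between the separate, relaxed molecules of the two sides, in electronic energy at B3LYP-D3(BJ)/def2-TZVP//B3LYP-D3(BJ)/def2-SVP in the gas phase. The board also takes a reaction energy that comes to -73.6 kcal/mol between the separate, relaxed molecules of the two sides, in electronic energy at M06-2X/6-311+G(d,p)//B3LYP-D3(BJ)/def2-SVP in the gas phase. The list closes with a reaction energy that comes to -75.4 kcal/mol between the separate, relaxed molecules of the two sides, in electronic energy at ωB97M-V/def2-TZVP//B3LYP-D3(BJ)/def2-SVP in the gas phase.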